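Which bonds have to be made and broken in `C[C:4]1=[CH:7][S:5][C@@H:8]1Br>>C/[C:4]([CH:7]=[S:5])=[CH:8]\Br`?

The step drawn here, read from left to right, is a four-electron ring opening of a 2H-thiete.

S5-C8 breaks, and this is the one bond lost outright. The drawing joins no pair of atoms that stood apart in the reactant.

What are the two molecules? The reactant is a four-membered ring of one sulfur and three carbons, with one carbon-carbon double bond inside the ring. The product is an open chain: a thioaldehyde whose carbon hangs on a bromoalkene.

What happens to the bonds that stay? S5-C7 rises to a double bond, and this is the thioaldehyde group of the product. C4-C8 rises to a double bond as well. C7-C4 drops to a single bond.

What sits at the reacting atoms? C4 carries a methyl group, C7 a hydrogen, and C8 a bromine and a hydrogen. C8 is a stereocentre in the reactant. In the product, as drawn, the bromine on C8 stands on the same side of C4-C8 as the methyl group on C4.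

In this class one molecule becomes another; each reaction energy is the difference between the reactant and the product, each at its lowest located minimum: what the product side has, less what the reactant side has; geometries, harmonic frequencies and energies are all computed at B3LYP-D3(BJ)/def2-SVP in the gas phase; free energies are for ideal gases at 298.15 K, each species at 1 atm. In electronic energy the reaction energy is -9.9 kcal/mol, in free energy -10.6 kcal/mol: this step's correction comes to -0.7 kcal/mol. By itself the entropy term is -0.9 kcal/mol: no molecule is gained or lost, so little free motion is traded for vibration or back; beside the entropy term stands +0.2 kcal/mol of zero-point energy and thermal enthalpy. Across all classes, over 14,077 computed steps in which one molecule becomes another (none larger than 26 non-hydrogen atoms), the correction has a median of 0.0 kcal/mol, and four in five lie between -1.7 kcal/mol and +2.8 kcal/mol; a step of an unknown class can go by its electronic reaction energy alone, give or take 2.8 kcal/mol. Narrowed to this class (52 counted steps) the median correction is -0.9 kcal/mol and four in five fall between -1.5 kcal/mol and -0.2 kcal/mol; this step lies inside that range. With the class known, take 0.9 kcal/mol off a further step's electronic reaction energy to get the one in free energy, with a margin of 0.7 kcal/mol, that range's farthest reach from its median; both margins are on the correction between the two kinds of energy, neither on the level's own error. Here the rule by the count of molecules leaves -9.9 kcal/mol as it stands, and the calculation gives -10.6 kcal/mol: a gap of 0.7 kcal/mol, inside that rule's margin of 2.8 kcal/mol. With the class's median instead, -9.9 kcal/mol less 0.9 kcal/mol makes -10.8 kcal/mol, 0.2 kcal/mol away from the computed -10.6 kcal/mol, inside the class's margin of 0.7 kcal/mol; on this step the class's rule is the closer of the two.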